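The question is how high the barrier is for `[C@H]1(C[C@@H]1COc1n[c:2]([Cl:6])c(c(NCc2sc(nc2C)C)n1)C)c1n(C)cnc1.[O-:5][c:1]1ccc(cc1)F>>c1(CNc2nc(n[c:2](c2C)[O:5][c:1]2ccc(cc2)F)OC[C@H]2C[C@H]2c2cncn2C)c(nc(C)s1)C.[Cl-:6]`, and how long C2-O5 and C2-Cl6 are at the transition state.

The forecaster thought that the ring nitrogen next to C2 would activate that carbon, and that the second ring nitrogen would help more distantly. The step is an attack by an anionic nucleophile at a halogen-bearing aromatic carbon. In the drawn substrate, C2 carries Cl6 and stands between a ring nitrogen and a ring carbon that bears a methyl group. In the 4-fluorophenoxide, O5 sits on C1 and carries the negative charge. In the product, O5 is bonded to both C1 and C2, and Cl6 has left as chloride.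

The forecaster reasoned that the substituents would mostly work against the attack. The amino group across the ring was thought to donate strongly into it. The alkoxy group between the nitrogens should donate as well, and the methyl group should add a little donation. The forecaster judged that the fluorine would leave the oxygen a modest nucleophile. The forecaster assumed that the anion would be well bound to the substrate in the gas phase. It reasoned that giving up this binding to reach the ring would raise the barrier. A bare anion in the gas phase should, against this, be very reactive. The forecaster concluded that these opposing effects would fix the height of the barrier. The forecaster pictured a fairly central transition state, with the new carbon-oxygen bond well formed but long. It expected the carbon-chlorine bond to be stretched in moderation, since the ring should absorb the charge as the oxygen arrives.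

Coordinates and energies were taken from OrbMol v2, a neural network potential. The zero is the complex of both partners, in gas-phase electronic energy. This step has a reaction energy of -7.6 kcal/mol from one end of the path to the other, with the products still together as one complex. For its height, the calculation yields a barrier of 13.0 kcal/mol. The blind guess of 17.0 kcal/mol for the barrier proved 4.0 kcal/mol too high. The barrier starts from one conformer and arrangement of the partners, and a lower one may exist.

Next come the partners and their bonds. GFN2-xTB provided charges and Wiberg bond orders. The 4-fluorophenoxide has given up electron density at the saddle point, and the substrate has taken up electron density at the transition state. The computed saddle point has C2-O5 with a bond order of 0.45 at the transition state and C2-Cl6 with a bond order of 0.86. Within the phenoxide ring the same structure has C1-O5 with a bond order of 1.21.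

For the lengths, the two minima supply the references, C2-Cl6 at 1.74 Å at the reactant end and C2-O5 at 1.37 Å in the path's last minimum. The new bond appears in the optimised structure as C2-O5 at 1.83 Å in the transition structure. The forecast of 1.90 Å for C2-O5 came out 0.07 Å too long. For the bond to chlorine, the same geometry shows a C2-Cl6 separation of 1.81 Å in the transition structure. The guess of 2.05 Å for C2-Cl6 ended up 0.24 Å too long. The potential imitates ωB97M-V/def2-TZVPD. A correction fitted to DFT on similar steps lowered the energy of the saddle point by three tenths of a kcal/mol.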